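`N#C/[CH:8]=[CH:1]\[CH:2]=[CH2:6].O=C[CH:9]=[CH2:7]`

Six carbon atoms make up the ring in which the bonds change at the saddle point: C6, C2, C1 and C8 of the diene `N#C/[CH:8]=[CH:1]\[CH:2]=[CH2:6]`, C7 and C9 of the alkene `O=C[CH:9]=[CH2:7]`. The diene carries a cyano group on C8; the alkene carries an aldehyde group on C9. Read from the drawn structures, C6-C9 forms and C8-C7 forms, so a six-membered carbocycle closes in `N#C[C@@H:8]1[CH:1]=[CH:2][CH2:6][C@H:9](C=O)[CH2:7]1`. Within the diene, C6-C2 drops to a single bond, C1-C8 drops to a single bond, and C2-C1 rises to a double bond. In the alkene, C9-C7 drops to a single bond. The diene reacts in its s-cis form, and the transition state treated here is the exo one.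

The saddle point and the minima on both sides were optimised at B3LYP-D3(BJ)/def2-SVP in the gas phase. The two further levels considered are single points on those structures. Two questions are open. How high is the barrier at the level of the geometries? By how much does the number differ once the same structures are evaluated at each of the two further levels?

A convention is needed at this point: what follows is electronic energy at B3LYP-D3(BJ)/def2-SVP in the gas phase wherever nothing else is named, with each barrier counted from the separated molecules. For the cycloaddition the optimisation yields a 17.6 kcal/mol barrier in electronic energy above the separated molecules at B3LYP-D3(BJ)/def2-SVP in the gas phase. The accompanying thermochemistry is a reaction energy of -38.9 kcal/mol in electronic energy between the separate, relaxed molecules of the two sides at B3LYP-D3(BJ)/def2-SVP in the gas phase.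

The second level keeps the basis set of the optimisation. Here the calculation finds a 27.6 kcal/mol barrier in electronic energy above the separated molecules at B3LYP/def2-SVP//B3LYP-D3(BJ)/def2-SVP in the gas phase. As a difference, set against B3LYP-D3(BJ)/def2-SVP, B3LYP/def2-SVP//B3LYP-D3(BJ)/def2-SVP raises the barrier, counted from the separated molecules, by 10.0 kcal/mol, both in electronic energy in the gas phase. For the product side the same single points give a reaction energy of -30.5 kcal/mol in electronic energy between the separate, relaxed molecules of the two sides at B3LYP/def2-SVP//B3LYP-D3(BJ)/def2-SVP in the gas phase.

The third level differs from that of the geometries in both its parts. Its single points return a 24.3 kcal/mol barrier in electronic energy above the separated molecules at ωB97X-D/6-311+G(d,p)//B3LYP-D3(BJ)/def2-SVP in the gas phase. The product side comes out as a reaction energy of -41.7 kcal/mol in electronic energy between the separate, relaxed molecules of the two sides at ωB97X-D/6-311+G(d,p)//B3LYP-D3(BJ)/def2-SVP in the gas phase. What is shown concerns these three levels and this one saddle point only; for the last comparison, set against B3LYP-D3(BJ)/def2-SVP, ωB97X-D/6-311+G(d,p)//B3LYP-D3(BJ)/def2-SVP raises the barrier, counted from the separated molecules, by 6.8 kcal/mol, both in electronic energy in the gas phase.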